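`C[C@@H:9]1[O:4][CH:2]=[C:6]1c1ccoc1`

The reactant is built on a four-membered ring that holds one oxygen atom and three carbon atoms, with one double bond in it. A methyl group sits on C9, the saturated ring carbon, which also bears one hydrogen and is a stereocentre as drawn. A furan ring sits on C6, one of the two alkene carbons, and is joined to it through a furan carbon that stands one atom removed from the furan oxygen. The other alkene carbon, C2, carries one hydrogen and is bonded to O4, which bridges C2 and C9. The reaction as drawn is `C[C@@H:9]1[O:4][CH:2]=[C:6]1c1ccoc1>>C/[CH:9]=[C:6](\c1ccoc1)[CH:2]=[O:4]`. Across the arrow, the four-membered ring is gone. O4-C9 breaks, O4-C2 rises to a double bond, C6-C9 rises to a double bond and C2-C6 drops to a single bond. C2 and O4 now make up an aldehyde group on C6, and C9 with its methyl group is the other end of a new alkene that also carries the furan ring on C6. Each of the labelled atoms takes part in a changing bond, and the bonds to the methyl group and to the furan ring stay as drawn.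

The step drawn here, read from left to right, is a four-electron ring opening of a 2H-oxete.

The structures leave the energies open, and the path has to supply them. The level is B3LYP-D3(BJ)/def2-SVP in the gas phase and the energies are given in electronic energy, unless something else is named; a barrier is counted from the minimum at the reactant end of the path. Charges are IAO charges and bond orders are Wiberg bond orders in the IAO basis. The bond to look at is O4-C9, which links the ring oxygen to the carbon bearing the methyl group. In the calculation, 23% into the stretch of the path in which the bonds change, the electronic energy at B3LYP-D3(BJ)/def2-SVP in the gas phase stands at 18.2 kcal/mol above the minimum at the reactant end of the path; O4-C9 is 1.78 Å long (bond order 0.76).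

Where does the transition state lie? The transition state lies at 49% of the stretch of the path in which the bonds change. Judged by how far the bond changes have come, the transition state is central. How many stages does the path pass through? The path has a single stage. How high is the transition state? The climb to it is computed as a barrier in electronic energy above the minimum at the reactant end of the path at B3LYP-D3(BJ)/def2-SVP in the gas phase that comes to 23.5 kcal/mol, next to a barrier in electronic energy above the minimum at the reactant end of the path at ωB97M-V/def2-TZVP//B3LYP-D3(BJ)/def2-SVP in the gas phase that comes to 26.2 kcal/mol.

On the product side of the transition state, O4 and C9 are again the atoms to look at. Along the computed path, 75% into the stretch of the path in which the bonds change, the electronic energy at B3LYP-D3(BJ)/def2-SVP in the gas phase stands at 17.7 kcal/mol above the minimum at the reactant end of the path; O4-C9 is 2.16 Å long (bond order 0.23). At 75% of that stretch the path is not yet at its end: the energy there lies 42.4 kcal/mol above the minimum at the product end of the path. The calculation gives a reaction energy in electronic energy between the minima at the two ends of the path at B3LYP-D3(BJ)/def2-SVP in the gas phase that comes to -24.7 kcal/mol.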